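The forecaster had the drawn reaction, the list of bonds that change, the level and the medium in front of it, and no number from the calculation. What it could not see was any energy, any length or the transition state itself. The reaction as drawn is `O=[C:9](O)[NH:5]/[N:4]=[CH:8]/O>>[H]/[N:5]=[N:4]/[CH:8](O)[C:9](=O)O`.

Reading the left side atom by atom, C9 carries a carbonyl oxygen and a hydroxyl group, and it is bonded to N5. N5 bears one hydrogen and is bonded to N4. N4 is double-bonded to C8, and C8 carries a hydroxyl group and one hydrogen. On the right side C9 stands on C8 and keeps its carbonyl oxygen and its hydroxyl group, so a carboxylic acid group now sits on C8. The chain ends in N5, which keeps its hydrogen and is double-bonded to N4.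

Four bonds change. The C9-C8 bond forms and the N5-C9 bond breaks. The N5-N4 bond rises to a double bond and the C8-N4 bond drops to a single bond. The reacting atoms are C9, N5, N4 and C8, and at the transition state they form a ring of four atoms.

The forecaster pictured C9 passing from N5 to C8 with partial bonds to both ends. It thought that shifts of this kind through four centres would be costly. It reasoned that a trigonal carbon would interact poorly with both ends at once. The forecaster argued that breaking N5-C9 would give up the donation from N5 into C9. Polar character was expected to help. The hydroxyl-bearing C8 should push electron density toward C9 as the new bond formed. The forecaster concluded that this help would bring the barrier below that of a shift in a plain hydrocarbon, without taking all the cost away. The forecaster expected both partial bonds to be long and of comparable extent, with the breaking bond somewhat shorter than the forming one. That arrangement should place the transition state centrally on the path.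

Now the calculation. How high is the climb? Energies are given in electronic energy at ωB97M-V/def2-TZVP//B3LYP-D3(BJ)/def2-SVP in the gas phase, unless something else is named, and a barrier is counted from the minimum at the reactant end of the path. For this shift the calculation gives a barrier in electronic energy above the minimum at the reactant end of the path at ωB97M-V/def2-TZVP//B3LYP-D3(BJ)/def2-SVP in the gas phase that comes to 72.9 kcal/mol. The blind forecast of 38.0 kcal/mol for the barrier in electronic energy above the minimum at the reactant end of the path at ωB97M-V/def2-TZVP//B3LYP-D3(BJ)/def2-SVP in the gas phase lies 34.9 kcal/mol under the calculated value.

The step also carries a 20.5 kcal/mol reaction energy in electronic energy between the minima at the two ends of the path at ωB97M-V/def2-TZVP//B3LYP-D3(BJ)/def2-SVP in the gas phase. As to how the atoms travel, the path has a single stage. The saddle point has a single imaginary frequency of 781i cm-1.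

Next comes the bond that the shift makes between the two carbons. This bond settles with C9-C8 at 1.53 Å at the product end of the path, and the optimised saddle point has C9-C8 at 1.90 Å at the transition state. The forecast of 2.05 Å for C9-C8 is 0.15 Å longer than the calculated value and counts as a hit.

Then the bond on the nitrogen side. Here the path opens with N5-C9 at 1.37 Å at the reactant end of the path and reaches N5-C9 at 1.57 Å at the transition state. The forecast of 1.85 Å for N5-C9 is 0.28 Å longer than the calculated value.

How is the motion at the saddle point shared out? Of the stretching of the two forming and breaking bonds in the imaginary mode, C9-C8 makes up 66%, and of the stretching of the two forming and breaking bonds in the imaginary mode, N5-C9 makes up 34%.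

How far has each bond come at the transition state? The bond orders are of Wiberg's kind, in the IAO basis and the charges are IAO charges, at B3LYP-D3(BJ)/def2-SVP. The saddle point carries a C9-C8 bond order of 0.47 at the transition state and an N5-C9 bond order of 0.76. Around N4, the same structure has an N5-N4 bond order of 1.59 and a C8-N4 bond order of 1.18. C9-C8 stands at 52% of its change in bond order, and N5-C9 stands at 34% of its change in bond order. The two forming and breaking bonds have made 43% of their change in bond order on average. The blind forecast that the transition state would be central holds: the transition state is central.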